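How does this ring give up sulfur dioxide, which bonds change, and how high is the barrier of the step?

Begin with the groups at the reacting atoms in `COC(=O)C[C:1]1=[CH:4][CH:10]=[CH:8][CH2:6][S:3](=O)(=O)[CH2:5]1>>COC(=O)C[C:1](/[CH:4]=[CH:10]\[CH:8]=[CH2:6])=[CH2:5].O=[S:3]=O`: S3 carries two oxygens and sits between two methylene carbons, C5 and C6.

As drawn, from left to right, this step is a cheletropic loss of sulfur dioxide from a 2,7-dihydrothiepine 1,1-dioxide to a hexa-1,3,5-triene whose middle double bond is cis along the chain.

The ring has seven members: S3, C5, C1, C4, C10, C8 and C6. C5 is bonded to C1, and C1 bears the side chain, a methylene group that carries the methyl ester group. C4, C10 and C8 each carry one hydrogen and no other group. C1 and C4 share one ring double bond, C8 and C10 the other, and C6 is bonded to C8.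

Two bonds break, C6-S3 and C5-S3, and S3 departs with both its oxygens as `O=S=O`. The six ring carbons are left as an open chain, `[CH2:6]=[CH:8]/[CH:10]=[CH:4]\[C:1](=[CH2:5])CC(=O)OC`. In it C1-C5, C10-C4 and C6-C8 each rise to a double bond, while C4-C1 and C8-C10 each drop to a single bond. C5 and C6 are now methylene ends, each bearing two hydrogens and a double bond to its neighbour.

Both barriers count from the reactant at its lowest located minimum, at B3LYP-D3(BJ)/def2-SVP, with geometries and harmonic frequencies of that level, as an ideal gas at 298.15 K and 1 atm; in this class one molecule passes through the saddle point. To the electronic barrier are added the changes in zero-point energy and thermal enthalpy and the entropy term, which is minus the temperature times the change in entropy. In free energy the barrier of this step reads 16.3 kcal/mol, in electronic energy 20.3 kcal/mol: they differ by the correction, -4.0 kcal/mol. One molecule keeps its translation and nearly all its rotation: the entropy term alone comes to -1.7 kcal/mol. 109 steps counted for the class: a median correction of -4.0 kcal/mol, four in five between -4.7 kcal/mol and -3.1 kcal/mol; this step's correction lies inside that range. To estimate a further step of this class, take 4.0 kcal/mol off its electronic barrier and expect to be within 0.9 kcal/mol, as for at least four in five counted steps. For this step the median correction gives 16.3 kcal/mol, the computed barrier 16.3 kcal/mol: a gap of 0.0 kcal/mol, inside the margin. On the same geometries the more reliable ωB97M-V/def2-TZVP gives this step an electronic barrier of 37.0 kcal/mol.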